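Here is the molecule I want to walk you through: `[NH2:2][c:4]1nc2[n:1]([cH:9]c(/C(c3ccccc3)=C/C(=O)NC)cc2)[c:7]1-[c:11]1[cH:10]cc(c[c:8]1[C:6](F)([F:5])[F:3])F`. Start at the amide end, where a methyl group sits on the nitrogen. From the carbonyl carbon, a single bond leads to a carbon-carbon double bond, and the far alkene carbon carries two ring systems: an unsubstituted phenyl ring and a fused pair, one ring six-membered and the other five-membered. The alkene joins the six-membered half. Walk across the shared bond into the five-membered half and you reach C7, which holds a benzene ring through the single bond C7-C11. That benzene ring also has a fluorine on the carbon opposite C11. This single bond is the part that moves, and the rest of the chain simply comes along. What happens here is a biaryl-type turn through the plane. Around C7-C11, C8 bears a trifluoromethyl group, C10 bears a hydrogen, C4 bears an amino group and N1 belongs to a fused ring. The neural network potential OrbMol v2 provided both geometries and energies.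

Start and end share one drawing, and no bond forms or breaks, but the drawing leaves several things open. Which edges meet as the rings swing through? How far do the two rings come into line at the transition state, and how tight are the contacts there? Does the axis bond stretch, do the angles beside it open, and does the trifluoromethyl group stay still? What does the whole passage cost, and does the molecule end at the energy where it began?

Going through the plane brings C4 past C10 and N1 past C8. The twist of one ring against the other reads 13° at the saddle, against about 85° before the turn and about 60° after the turn, and the dihedral angle C4-C7-C11-C8 is 172° in the transition state. On the edge where C4 faces C10, the closest contact at the transition state is H2···H10 at 1.99 Å. Where N1 passes C8, the nearest approach is H9···F3 at 1.94 Å. C7-C11 is 1.48 Å before the turn, 1.49 Å at the saddle and 1.47 Å after the turn. The angle N1-C7-C11 is 123° before the turn, 133° at the saddle point and 125° after the turn. C8-C6 turns as well on the way: the torsion C11-C8-C6-F5 measures 40° at the transition state. The potential was built to copy ωB97M-V with def2-TZVPD. Now for the energies of this path. The scale is gas-phase electronic energy, from the first minimum. The passage carries a barrier of 22.0 kcal/mol. One initial conformer lies behind the barrier. Counted from the start, the final form is 1.2 kcal/mol higher. The final form faces a barrier of 20.8 kcal/mol for the way back. The passage with C4 facing C8 was not computed.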